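`CC(=O)[N-:2]/[N+:7](C)=[N:4]/C(F)F.Cl[C:5]#[CH:3]>>CC(=O)[N:2]1[N:7](C)[N:4](C(F)F)[CH:3]=[C:5]1Cl`

`CC(=O)[N-:2]/[N+:7](C)=[N:4]/C(F)F.CS[C:5]#[CH:3]>>CS[C:5]1=[CH:3][N:4](C(F)F)[N:7](C)[N:2]1C(C)=O`

One class holds both reactions shown: taken from left to right as drawn, either one is a 1,3-dipolar cycloaddition of an azimine to an alkyne.

The chloro member and the methylthio member share one left-hand partner, the same azimine. It is a chain of three nitrogens: N2 carries an acetyl group and the minus charge, N7 carries a methyl group and the plus charge, and N4 carries a difluoromethyl group and is double-bonded to N7. The other partner on the left of each is a terminal alkyne, with a hydrogen on C3 and the varied group on C5. On the right of each stands one molecule, a ring of five atoms running N2, N7, N4, C3, C5, with no formal charges. The right-hand side has two bonds that the left-hand side lacks: N4-C3 and N2-C5. No bond is gone outright. N4-N7 drops to a single bond, and C3-C5, a triple bond on the left, is a double bond on the right. The one change between the members is the group on C5: a chlorine atom in the chloro member, a methylthio group, joined through sulfur, in the methylthio member. On both sides that group sits directly on C5, an atom whose bonds change; in the ring, C5 is bonded to N2.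

A reaction energy is, for both members, the difference between the separate, relaxed molecules of the two sides, left-hand side subtracted from right-hand side; the structures of reactants and products were optimised once, in the gas phase, and both media use them; lower means further towards the negative; at 1.0 kcal/mol or less apart, two reaction energies are too close to call; only the medium changes; the reaction energies stay electronic and at B3LYP-D3(BJ)/def2-SVP.

For the reaction energy in the gas phase the calculation returns -71.4 kcal/mol for the chloro member and -70.3 kcal/mol for the methylthio member, so that the chloro member lies 1.1 kcal/mol lower.

In a conductor-like polarizable continuum model of acetonitrile, -69.4 kcal/mol is computed as the reaction energy of the chloro member, -66.8 kcal/mol as that of the methylthio member, so that the chloro member lies 2.6 kcal/mol lower.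

On paper, the methylthio member's reaction forwards and the chloro member's backwards add up to an exchange, whose energy is the methylthio member's reaction energy less the chloro member's.

Putting the conductor-like model of acetonitrile in place of the gas phase shifts the chloro member's reaction energy by +2.0 kcal/mol and the methylthio member's by +3.5 kcal/mol; the difference was +1.1 kcal/mol and becomes +2.6 kcal/mol: a change of 1.5 kcal/mol.

The count for this class covers 570 pairs built from 377 reactions: 1.4 kcal/mol is the median size of a difference's change, 6.7 kcal/mol that of a reaction energy's shift; in eight pairs out of ten the change is 3.1 kcal/mol or less; for the 447 pairs that can be ranked in the gas phase, the ranking in the conductor-like model of acetonitrile is the same in 399, reversed in 4 and too close to call in 44; that count includes this pair.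

Looking ahead to the next pair of this class, the difference in the conductor-like model of acetonitrile can be put equal to the one in the gas phase, a rule that is off by 3.1 kcal/mol or less eight times out of ten; the ranking is kept in 399 of 447 ranked pairs; for a single reaction energy the median shift is 6.7 kcal/mol, two times the difference's 1.4 kcal/mol or more; whether the continuum model is right in itself, these counts do not say.

For this pair the rule is off by 1.5 kcal/mol, a miss within the 3.1 kcal/mol that covers eight pairs in ten; the chloro member stays the lower member, in the gas phase and in the conductor-like model of acetonitrile.

How often such an estimate holds was counted on some computed cases of the class; for further cases it may hold less often.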